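One bond has to break in `CCO[C@:1]1(C)[CH:7]=[CH:3][O:6]1>>CCO/[C:1](C)=[CH:7]/[CH:3]=[O:6]`: O6-C1. No new pair of atoms has to be joined. Three further bonds change in order. O6-C3 rises to a double bond, C7-C1 rises to a double bond, and C3-C7 drops to a single bond. The reactant is a four-membered ring of C1, C7, C3 and O6, with the ethoxy group and the methyl group both on C1. In the product these four atoms form an open chain, with O6 at one end as the oxygen of a carbonyl group and C1 at the other, still bearing both groups. The step drawn here, read from left to right, is a four-electron ring opening of a 2H-oxete.

The saddle point that links the two structures and the minima on both sides were optimised at B3LYP-D3(BJ)/def2-SVP in gas phase, and every other level in this paragraph is a single point on those same geometries. Three questions are open. How high is the saddle point above the ring? How much energy separates the ring from the open chain? And how far does each answer differ from one level to the next?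

Energies are given in electronic energy at B3LYP-D3(BJ)/def2-SVP in the gas phase, unless something else is named, and a barrier is counted from the reactant at its lowest located minimum. For the height of the saddle point, the calculation gives a barrier of 8.9 kcal/mol in electronic energy above the reactant at its lowest located minimum at B3LYP-D3(BJ)/def2-SVP in the gas phase. For the two sides of the step, it arrives at a reaction energy in electronic energy between the separate, relaxed molecules of the two sides at B3LYP-D3(BJ)/def2-SVP in the gas phase that comes to -31.3 kcal/mol. This barrier is the reference for every shift in the paragraph.

The first single point changes the basis set and keeps the functional. On the saddle point and the minima just described, it yields a barrier of 6.8 kcal/mol in electronic energy above the reactant at its lowest located minimum at B3LYP-D3(BJ)/def2-TZVP//B3LYP-D3(BJ)/def2-SVP in the gas phase. For the two sides of the step, the same single points yield a reaction energy in electronic energy between the separate, relaxed molecules of the two sides at B3LYP-D3(BJ)/def2-TZVP//B3LYP-D3(BJ)/def2-SVP in the gas phase that comes to -32.3 kcal/mol. In electronic energy in the gas phase, the change from B3LYP-D3(BJ)/def2-SVP to B3LYP-D3(BJ)/def2-TZVP//B3LYP-D3(BJ)/def2-SVP lowers the barrier, counted from the reactant at its lowest located minimum, by 2.1 kcal/mol.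

The next question concerns the choice of functional. Which barrier belongs to a level with the basis set just used and a different functional? Its single points give a barrier of 14.5 kcal/mol in electronic energy above the reactant at its lowest located minimum at M06-2X/def2-TZVP//B3LYP-D3(BJ)/def2-SVP in the gas phase. Between the two sides of the step stands a reaction energy in electronic energy between the separate, relaxed molecules of the two sides at M06-2X/def2-TZVP//B3LYP-D3(BJ)/def2-SVP in the gas phase that comes to -26.9 kcal/mol. In electronic energy in the gas phase, the change from B3LYP-D3(BJ)/def2-SVP to M06-2X/def2-TZVP//B3LYP-D3(BJ)/def2-SVP raises the barrier, counted from the reactant at its lowest located minimum, by 5.5 kcal/mol.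

One level remains, again with this basis set and now with a third functional. Its computed result for the saddle point is a barrier of 12.2 kcal/mol in electronic energy above the reactant at its lowest located minimum at ωB97M-V/def2-TZVP//B3LYP-D3(BJ)/def2-SVP in the gas phase. For the two sides of the step, the computed result is a reaction energy in electronic energy between the separate, relaxed molecules of the two sides at ωB97M-V/def2-TZVP//B3LYP-D3(BJ)/def2-SVP in the gas phase that comes to -26.1 kcal/mol. In electronic energy in the gas phase, the change from B3LYP-D3(BJ)/def2-SVP to ωB97M-V/def2-TZVP//B3LYP-D3(BJ)/def2-SVP raises the barrier, counted from the reactant at its lowest located minimum, by 3.3 kcal/mol.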